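`C/[N:4]=[CH:3]/[C:5](Br)=[N+:1]=[N-:2]`

How far along its path does the saddle point of this step lie, and where does that place the step among others of its class? The structures as drawn carry a bromine atom on C5 and a methyl group on N4, and C3, which joins those two atoms, bears one hydrogen: `C/[N:4]=[CH:3]/[C:5](Br)=[N+:1]=[N-:2]>>C[n:4]1[cH:3][c:5](Br)[n:1][n:2]1`. The step drawn here, read from left to right, is a ring closure of an alpha-diazoimine to a 1,2,3-triazole.

Read atom by atom, the reactant is an open chain that runs from the methyl group through N4 to C3, on to C5, and then to N1 and N2. N4 and C3 are joined by a double bond: this end of the molecule is the imine, with the methyl group on its nitrogen and the hydrogen on its carbon. C5 is the diazo carbon. It holds the bromine atom, it is bonded to C3 on one side, and it is double-bonded to N1 on the other. N1 carries the formal positive charge, and N2, the terminal atom of the chain, carries the formal negative charge. In the reactant N2 has N1 as its one neighbour, and N4 has two neighbours, C3 and the methyl carbon.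

In the product the same five atoms, N4, C3, C5, N1 and N2, make up one ring, and the formal charges of the reactant are gone. Each substituent stays on its atom: the methyl group on N4, the hydrogen on C3, the bromine atom on C5. N1 and N2 bear no group.

Now the bonds. One bond forms, N4-N2, and it joins the two ends of the chain, so a ring closes. Nothing in the drawing breaks, and every atom of the reactant is still in the product. In the drawing of the ring with alternating bonds, N4-C3 and C5-N1 drop to single bonds and C3-C5 rises to a double bond. N4 ends with three neighbours, the methyl carbon, C3 and N2, and N2 ends with two, N1 and N4. The change of connectivity in this step is the new bond between N4 and N2, with the double bonds redistributed around the ring.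

Counted from the minimum at the reactant end of the path, the energies are electronic, at B3LYP-D3(BJ)/def2-SVP in the gas phase; how far a bond has come is measured by the share made of its change in Wiberg bond order from end to end of the path. 7.8 kcal/mol is the barrier, -25.4 kcal/mol the reaction energy. The saddle point in numbers: N4-N2 2.33 Å (bond order 0.29). The 54 steps of its class, computed alike, have a median of 20% for how far the forming bond has come at the saddle point, and eight of ten lie between 16% and 23%; here it is 19%: this step lies inside that span. These steps split at their median reaction energy, -22.4 kcal/mol: the more downhill half has its saddle points at a median of 19%, the other half at 21%: in this class the bonds have come less far at the saddle points of the more downhill steps; this step is of the more downhill half. Its class beside two others computed alike, in the order of their median reaction energies; each gives that median and the median of how far the bonds have come at the saddle points: a 1,3-dipolar cycloaddition of a diazo compound to an alkyne, 233 steps: -44.0 kcal/mol, 27%; this step's class, 54 steps: -22.4 kcal/mol, 20%; a Diels-Alder reaction of an azine with an alkene, 210 steps: -7.0 kcal/mol, 42%. At the more reliable ωB97M-V/def2-TZVP the median reaction energy for the Diels-Alder reaction of an azine with an alkene would be about -13 kcal/mol in place of -7.0 kcal/mol.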